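A: How high is the barrier of the step `COC(=O)c1ccc([C@H:5]2[CH:6]=[CH:8][CH2:7][C:9](=O)[O:4]2)cc1>>COC(=O)c1ccc(/[CH:5]=[CH:6]/[CH:8]=[CH2:7])cc1.O=[C:9]=[O:4]`, and how far does that figure vary?

B: Let us start on the left of the arrow and take the atoms one at a time. C5 carries one hydrogen, the ring oxygen O4 and a benzene ring, and that benzene ring bears a methyl ester group at the para position. Next to C5 stands C6, joined by a double bond to C8. C8 is bonded to C7, a methylene group, and C7 is bonded to C9, the carbonyl carbon. C9 is bonded to O4, and O4 to C5, so the ring closes with six atoms and is a lactone.

Now look to the right of the arrow, where two molecules stand. One is carbon dioxide, and it holds C9, O4 and the carbonyl oxygen, so the whole ester link of the ring departs as one small molecule. The other is an open chain of four carbons, C5, C6, C8 and C7, with the benzene ring still on C5 and a methylene end at C7.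

What must change to get from one side to the other? The ring has to open at two places, on either side of the ester link. The chain has to rearrange its double bonds as well: on the left it has one, between C6 and C8, and on the right it has two, between C5 and C6 and between C7 and C8, with a single bond between C6 and C8. All of this belongs to one step, with one saddle point between the lactone and the two products.

No structure was relaxed in a solvent: each number there rests on single points at the gas-phase geometries and is set against the gas phase; energies are electronic, at B3LYP-D3(BJ)/def2-SVP, the barrier counted from the minimum at the reactant end of the path; 0.5 kcal/mol or less counts as about the same. The calculation gives this step a barrier of 31.4 kcal/mol in the gas phase. With the conductor-like model, acetonitrile lowers the barrier by 3.6 kcal/mol; toluene lowers it by 1.9 kcal/mol. With SMD, acetonitrile lowers the barrier by 2.9 kcal/mol; toluene lowers it by 1.3 kcal/mol. For acetonitrile SMD leaves the barrier 0.7 kcal/mol above the conductor-like model's, the larger of the two gaps between the models. The charges are IAO charges. As drawn, C5, C6, C8 and C7 are the four chain carbons, C9 is the carbonyl carbon and O4 is the ring oxygen; C7-C9 breaks, C5-O4 breaks, C7-C8 rises to a double bond, C6-C5 rises to a double bond, O4-C9 rises to a double bond and C8-C6 drops to a single bond. The labelled atoms bear about as much charge, whatever its sign, at the transition state as at the reactant end of the path. Of every 100 steps computed alike whose labelled atoms bear about as much charge, signs aside, at the transition state, acetonitrile in the conductor-like model lowers the barrier in 55, leaves it about the same in 33 and raises it in 12: this step is one of the 55 with the lower barrier; in SMD acetonitrile lowers this step's barrier. On the same geometries the more reliable ωB97M-V/def2-TZVP gives this step a gas-phase barrier of 38.6 kcal/mol.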